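For the step `C[C:1](C)=[CH2:8].N#C[CH:5](N)[NH2:3]>>[H]/[N:3]=[C:5](/N)C#N.C[CH:1](C)[CH3:8]`, how far apart do the barriers lie when one set of geometries goes through two kinds of calculation, and what do I allow for on a next step of its class?

Let us begin with the drawing. On the left stands isobutene, whose carbon C1 bears two methyl groups and is double-bonded to C8, a methylene end. Its partner is diaminoacetonitrile: C5 carries a cyano group, an unlabelled amino group, the hydrogen H5 and the amino nitrogen N3, and N3 holds H3 beside a second hydrogen.

A class here gathers steps in which the same bonds change; in this step two carbon-hydrogen bonds form, a carbon-hydrogen bond breaks, a hydrogen-nitrogen bond breaks, a carbon-nitrogen single bond becomes a double bond and a carbon-carbon double bond becomes a single bond; its fellow members are steps that start from two molecules, from a public data set, recomputed here. Of a structure only the changing bonds, and which of them have an atom in common, decide on membership; 10 non-hydrogen atoms is the largest member's size.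

Now the step itself, read between the named atoms. H5-C5 breaks and C1-H5 forms; H3-N3 breaks and C8-H3 forms. C5-N3 rises to a double bond and C1-C8 drops to a single bond. At the saddle point the reacting atoms C1, H5, C5, N3, H3 and C8 form a ring of six atoms. Two new molecules stand on the right: an imine, in which N3 bears one hydrogen, and isobutane, in which C1 bears the former H5 and C8 has become a methyl group.

The geometries come from B3LYP-D3(BJ)/def2-SVP; the barriers, electronic energies in the gas phase, count from the separated molecules. +1.0 kcal/mol: by so much this step's barrier moves from M06-2X/def2-TZVP, 42.1 kcal/mol, to ωB97M-V/def2-TZVP, 43.1 kcal/mol. The class's own record, 62 steps computed alike: a median move of +0.6 kcal/mol, eight of ten from -0.1 kcal/mol to +1.1 kcal/mol: this step lies inside that span. The class's median move, +0.6 kcal/mol, is smaller than the allowance, so it is the allowance that counts; for a next step computed alike expect the barrier at ωB97M-V/def2-TZVP within 0.7 kcal/mol of its barrier at M06-2X/def2-TZVP plus the class's median: the sum lay that near in eight of ten or more of the steps counted. Taken as it is, this step's barrier at M06-2X/def2-TZVP misses the one at ωB97M-V/def2-TZVP by 1.0 kcal/mol; the sum with the median, 42.7 kcal/mol, is 0.4 kcal/mol off, within the allowance. This step is itself among the 62 steps counted.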